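The forecaster could see the drawn structures and the bonds that change, and it could see none of the calculation's numbers. The step is drawn as `CC(C)/[CH:3]=[CH:7]/[CH2:9][B:6]1OCCO1>>CC(C)[C@@H:3]([CH:7]=[CH2:9])[B:6]1OCCO1`. The step drawn here, read from left to right, is a 1,3-borotropic shift of an allylboron compound. On the left, B6 stands on C9, the terminal carbon of the allyl unit, and the double bond joins C3 and C7, with the isopropyl group on C3. On the right, B6 stands on C3, and the double bond has moved to the far end of the chain. B6-C3 forms and B6-C9 breaks, while C9-C7 rises to a double bond and C7-C3 drops to a single bond. A five-membered ring with two oxygens is carried along unchanged on both sides. The left side has an internal, disubstituted alkene and boron on a primary carbon. The right side has a terminal, monosubstituted alkene and boron on a secondary carbon that bears the isopropyl group.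

The forecaster pictured boron bound to both ends of the allyl unit at the transition state, with its empty orbital facing the pi system. The forecaster reasoned that the lone pairs of the two oxygens would donate into that same orbital. That donation should weaken the interaction of boron with the alkene, and it should raise the barrier of the shift. The forecaster judged that the exchange of alkene and carbon types would make the step uphill. The forecaster concluded from this that the transition state would be late. The forecaster expected B6-C3 to be somewhat past its midpoint and B6-C9 to be stretched already. Both partial bonds were expected to stand longer than a normal single bond to carbon, and their lengths should stay close to each other. With a late transition state, B6-C3 should be slightly the shorter and B6-C9 slightly the longer.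

The calculation follows the step from one side to the other. The path runs in one stage, through a saddle point with a single imaginary frequency of 471i cm-1. Barriers are counted from the reactant at its lowest located minimum; unless something else is named they are given in electronic energy, in the gas phase, at ωB97M-V/def2-TZVP//B3LYP-D3(BJ)/def2-SVP. Between the two sides the calculation places a 1.9 kcal/mol reaction energy in electronic energy between the separate, relaxed molecules of the two sides at ωB97M-V/def2-TZVP//B3LYP-D3(BJ)/def2-SVP in the gas phase. The climb to the saddle point comes out as a barrier of 40.3 kcal/mol in electronic energy above the reactant at its lowest located minimum at ωB97M-V/def2-TZVP//B3LYP-D3(BJ)/def2-SVP in the gas phase. The blind forecast of 34.0 kcal/mol for the barrier in electronic energy above the reactant at its lowest located minimum at ωB97M-V/def2-TZVP//B3LYP-D3(BJ)/def2-SVP in the gas phase was 6.3 kcal/mol too low.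

Next comes the geometry of the two bonds at boron. The new bond ends the path with B6-C3 at 1.57 Å at the product end of the path, and the optimised saddle point has B6-C3 at 1.82 Å at the transition state. The forecast of 2.15 Å for B6-C3 was 0.33 Å too long. The bond to the methylene end opens the path with B6-C9 at 1.57 Å at the reactant end of the path, and the saddle point has B6-C9 at 1.88 Å at the transition state. The forecast of 2.25 Å for B6-C9 was 0.37 Å too long. Set side by side, B6-C3 at the transition state, 1.82 Å, is shorter than B6-C9, 1.88 Å.

What remains is the electronic description of this structure. Here, by bond order is meant the Wiberg bond order in the IAO basis, by charge the IAO charge, at B3LYP-D3(BJ)/def2-SVP. The two bonds at boron show a B6-C3 bond order of 0.52 at the transition state and a B6-C9 bond order of 0.49. The carbon chain shows a C9-C7 bond order of 1.29 and a C7-C3 bond order of 1.25. Boron itself has a charge of 0.50 e on B6 at the reactant end of the path against a charge of 0.48 e on B6 at the transition state. The methylene end has a charge of -0.40 e on C9 at the reactant end of the path against a charge of -0.36 e on C9 at the transition state. The opposite end of the chain has a charge of -0.15 e on C3 at the reactant end of the path against a charge of -0.21 e on C3 at the transition state.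

The motion through the saddle point can be read as well. B6-C3 makes up 43% of the stretching of the two forming and breaking bonds in the imaginary mode, and B6-C9 makes up 57% of the stretching of the two forming and breaking bonds in the imaginary mode.

How far have the two bonds at boron come? B6-C3 stands at 55% of its change in bond order at the transition state, and B6-C9 stands at 50% of its change in bond order. B6-C3 and B6-C9 are about equally far along at the transition state. The two forming and breaking bonds have made 53% of their change in bond order on average at the transition state. The blind forecast that the transition state would be late does not hold: the saddle point is central.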